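`O=c1o[cH:4][cH:2][c:3](C(F)(F)F)[cH:5]1.CO[C:8]#[CH:6]>>CO[C:8]1=[CH:6][C@@H:4]2OC(=O)[C@H:5]1[C:3](C(F)(F)F)=[CH:2]2`

`O=c1o[cH:4][cH:2][c:3](C(F)(F)F)[cH:5]1.CS[C:8]#[CH:6]>>CS[C:8]1=[CH:6][C@H:4]2OC(=O)[C@@H:5]1[C:3](C(F)(F)F)=[CH:2]2`

The two reactions drawn here belong to one class: read from left to right, each is a Diels-Alder reaction of a 2-pyrone with an alkyne.

The methoxy member and the methylthio member share one pyrone, a six-membered ring of five carbons and one oxygen, with a carbonyl group beside the ring oxygen. In this ring C4 is bonded to the ring oxygen and C5 to the carbonyl carbon, while C2 and C3 link C4 to C5. C3 bears a trifluoromethyl group. The partner in each member is a terminal alkyne: C6 carries a hydrogen, and C8 carries the group that varies. In both members two bonds form, C5-C8 and C4-C6, and no bond breaks as drawn. C5-C3 and C2-C4 each drop to a single bond, and C3-C2 rises to a double bond. C8-C6 is a triple bond in the alkyne and is drawn as a double bond in the product. The one changed group stands directly on C8, an atom that gains a bond: a methyl group on oxygen in the methoxy member, a methyl group on sulfur in the methylthio member. The products are bridged bicyclic lactones. In each, C4 and C5 are the bridgeheads, joined by the ring oxygen and carbonyl carbon of the lactone, by the C3-C2 double bond and by the C8-C6 double bond, which keeps the varied group on C8.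

One set of geometries, from the gas phase, serves both media; all barriers here are electronic energies from one level, B3LYP-D3(BJ)/def2-SVP; the two barriers have the same kind of zero: the separated molecules; which barrier is the lower is said only for gaps over 1.0 kcal/mol.

In the gas phase, the methoxy member has a barrier of 16.8 kcal/mol and the methylthio member one of 15.4 kcal/mol; the gap is 1.4 kcal/mol, and the lower barrier is the methylthio member's.

For the methoxy member the barrier in a conductor-like polarizable continuum model of acetonitrile is 17.9 kcal/mol, for the methylthio member it is 15.6 kcal/mol; the gap is 2.3 kcal/mol, and the lower barrier is the methylthio member's.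

Between the gas phase and the conductor-like model of acetonitrile the two barriers move by +1.1 kcal/mol (the methoxy member) and +0.2 kcal/mol (the methylthio member); the gap, the methylthio member's barrier less the methoxy member's, goes from -1.4 kcal/mol to -2.3 kcal/mol: a move of 0.9 kcal/mol.

Over 533 counted pairs, made of 315 reactions of this class, 1.2 kcal/mol is the median size of a barrier's move and 0.5 kcal/mol that of a gap's; eight of ten gaps move by 0.9 kcal/mol or less; where the gap is called in the gas phase, in 344 pairs, the order holds in the conductor-like model of acetonitrile in 308, turns in none and is too close to call in 36; the count takes in this pair too.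

Should a further pair of this class come up, carry the gap over from the gas phase to the conductor-like model of acetonitrile unchanged and allow 0.9 kcal/mol, which covers eight cases of ten; the barriers themselves move at least twice as far: 1.2 kcal/mol in the median against 0.5 kcal/mol; the 0.9 kcal/mol comes from the spread of the gaps' moves and says nothing of the error of the continuum model.

This pair's gap moves by 0.9 kcal/mol, within the allowance of 0.9 kcal/mol; and the order stands: the lower barrier is the methylthio member's in the gas phase and in the conductor-like model of acetonitrile.

How often such an estimate holds was counted on some computed cases of the class; for further cases it may hold less often.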